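Take the drawing of the reaction, `c1ccc([C:7]#[N+:5][CH2-:4])cc1.C1COC([C:9]#[CH:3])O1>>c1ccc([C:7]2=[N:5][CH2:4][C:9](C3OCCO3)=[CH:3]2)cc1`. What sits on the reacting atoms? You see a phenyl ring on C7, two hydrogens on the methylene end C4, one hydrogen on C3, and the 1,3-dioxolan-2-yl group on C9. Swap that group for a pentafluorophenyl ring and you have the other alkyne, `[CH:3]#[C:9]c1c(F)c(F)c(F)c(F)c1F`. Nothing else changes. The change sits directly on C9, an atom that gains a bond: C4-C9 forms, and so does C7-C3, in the same step.

What did a forecaster expect from the structures alone? The forecaster reasoned that the nitrile ylide would donate into the empty orbital of the alkyne. It argued that a group pulling density from the triple bond should speed the reaction. The forecaster expected the pentafluorophenyl ring to pull density through its fluorines and through conjugation with the triple bond. The forecaster judged that the 1,3-dioxolan-2-yl group would pull through its oxygens alone, with no conjugation. The forecaster concluded that the pentafluorophenyl member would have the lower barrier, and it guessed a size for the gap.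

A word on the energies: unless something else is named, an energy here is an electronic energy at ωB97M-V/def2-TZVP on geometries from B3LYP-D3(BJ)/def2-SVP in the gas phase, and a barrier is counted from the complex of the two partners. The blind forecast that the pentafluorophenyl member would have the lower barrier does not hold: the barrier in electronic energy above the complex of the two partners at ωB97M-V/def2-TZVP//B3LYP-D3(BJ)/def2-SVP in the gas phase for the pentafluorophenyl member, 13.6 kcal/mol, is higher than that for the 1,3-dioxolan-2-yl member, 12.1 kcal/mol. On the size of the gap, the blind forecast of 3.5 kcal/mol for the gap by which the pentafluorophenyl member would lie below the other, both barriers taken in electronic energy above the complex of the two partners at ωB97M-V/def2-TZVP//B3LYP-D3(BJ)/def2-SVP in the gas phase, came out 5.0 kcal/mol too large.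

So what does the swap on C9 do to the barrier? The barrier in electronic energy above the complex of the two partners at ωB97M-V/def2-TZVP//B3LYP-D3(BJ)/def2-SVP in the gas phase of the 1,3-dioxolan-2-yl member lies 1.5 kcal/mol below that of the pentafluorophenyl member.

Now look inside each transition state. Bond orders are Wiberg bond orders in the IAO basis and charges are IAO charges, at B3LYP-D3(BJ)/def2-SVP. The transition state is early in both members, and the two members are about the same in the mean share of their change in bond order that the two forming bonds have made and the charge on C4, all at the transition state.

You changed the group on C9, so what charge does that atom carry? The charge on C9 at the transition state of the pentafluorophenyl member, -0.08 e, is more positive than that at the transition state of the 1,3-dioxolan-2-yl member, -0.11 e. At the other alkyne carbon, the charge on C3 at the transition state of the 1,3-dioxolan-2-yl member, -0.22 e, is more negative than that at the transition state of the pentafluorophenyl member, -0.19 e. On the carbon that bears the phenyl ring, the charge on C7 at the transition state of the 1,3-dioxolan-2-yl member, 0.01 e, is more negative than that at the transition state of the pentafluorophenyl member, 0.05 e.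

How evenly do the two new bonds form? The synchronicity at the transition state of the 1,3-dioxolan-2-yl member, 0.97, is larger than that at the transition state of the pentafluorophenyl member, 0.75, and at the transition state of the 1,3-dioxolan-2-yl member, C7-C3 and C4-C9 are about equally far along.

Where does the step end? The reaction energy in electronic energy between the minima at the two ends of the path at ωB97M-V/def2-TZVP//B3LYP-D3(BJ)/def2-SVP in the gas phase for the pentafluorophenyl member, -90.7 kcal/mol, is higher than that for the 1,3-dioxolan-2-yl member, -93.5 kcal/mol.

You can also read a second set of barriers. The 1,3-dioxolan-2-yl member comes to a 10.9 kcal/mol barrier in electronic energy above the complex of the two partners at B3LYP-D3(BJ)/def2-SVP in the gas phase for the 1,3-dioxolan-2-yl member. The pentafluorophenyl member comes to a 12.1 kcal/mol barrier in electronic energy above the complex of the two partners at B3LYP-D3(BJ)/def2-SVP in the gas phase for the pentafluorophenyl member.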